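`c1ccc([C:5]#[N+:7][S-:8])cc1.c1cc([C:1]#[CH:6])co1>>c1ccc(-[c:5]2[n:7][s:8][cH:6][c:1]2-c2ccoc2)cc1`

`c1ccc([C:5]#[N+:7][S-:8])cc1.COC[C:1]#[CH:6]>>COC[c:1]1[c:5](-c2ccccc2)[n:7][s:8][cH:6]1`

The two reactions shown share their class: either one, taken from left to right as drawn, is a 1,3-dipolar cycloaddition of a nitrile sulfide to an alkyne.

The 3-furyl member and the methoxymethyl member have one reactant in common on the left-hand side: a nitrile sulfide with a phenyl group on C5, the atom chain C5, N7, S8, a triple bond C5-N7, a positive formal charge on N7 and a negative one on S8. Its partner in each member is a terminal alkyne, with the triple bond C1-C6 and a hydrogen on C6. The right-hand side of each reaction is one neutral molecule, an isothiazole, whose ring atoms are, in order, C5, N7, S8, C6 and C1. Two bonds are new on the right-hand side, C5-C1 and S8-C6, and they join the two reactants. The triple bonds C5-N7 and C1-C6 are gone, and each of these atom pairs is bonded within the ring. The formal charges on N7 and S8 are gone as well.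

The one group that is changed stands on C1. In the 3-furyl member it is a furan ring, joined to C1 through a ring carbon that is not bonded to the ring oxygen. In the methoxymethyl member it is a methylene carbon on C1, bearing an oxygen that carries a methyl group. On the left-hand side, C1 is the alkyne carbon bonded to C6; on the right-hand side, it is the ring carbon between C5 and C6. On both sides and in both members, the group sits on an atom whose bonds change, and the atoms of the group past its point of attachment lie further off.

Either member's reaction energy is a difference between the separate, relaxed molecules of the two sides: right-hand side less left-hand side; the four reaction energies are electronic energies, computed for the gas phase; a difference of 1.0 kcal/mol or less is too close to call; above that, the lower reaction energy is the more negative or less positive one; the same structures, those optimised at B3LYP-D3(BJ)/def2-SVP, are used at both levels.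

At B3LYP-D3(BJ)/def2-SVP, -77.1 kcal/mol is computed as the reaction energy of the 3-furyl member, -81.6 kcal/mol as that of the methoxymethyl member; the two differ by 4.5 kcal/mol, with the methoxymethyl member the lower.

The 3-furyl member has a reaction energy of -85.0 kcal/mol at ωB97M-V/def2-TZVP, the methoxymethyl member one of -87.1 kcal/mol; the difference comes to 2.1 kcal/mol, and the lower value belongs to the methoxymethyl member.

Subtracting the 3-furyl member's reaction energy from the methoxymethyl member's gives the energy of a formal exchange: the methoxymethyl member's reaction forwards, the 3-furyl member's backwards.

The step from B3LYP-D3(BJ)/def2-SVP to ωB97M-V/def2-TZVP changes the reaction energy of the 3-furyl member by -7.9 kcal/mol and that of the methoxymethyl member by -5.5 kcal/mol; with its sign, the difference is -4.5 kcal/mol before and -2.1 kcal/mol after the change, 2.4 kcal/mol apart.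

From 325 reactions of this class 434 pairs were formed and counted: signs aside, the median is 6.5 kcal/mol for a reaction energy's shift and 0.5 kcal/mol for a difference's change, and 1.1 kcal/mol bounds the change in eight pairs out of ten; a lower member is named at B3LYP-D3(BJ)/def2-SVP in 229 pairs; at ωB97M-V/def2-TZVP that member stays lower in 199, gives way in 6, and the call is too close in 24; this pair is one of the pairs counted for the class.

Looking ahead to the next pair of this class, take the difference as it stands at B3LYP-D3(BJ)/def2-SVP and use that value at ωB97M-V/def2-TZVP: eight pairs out of ten stay within 1.1 kcal/mol; in 199 of the 229 ranked pairs the lower member stays the same; one reaction energy alone shifts by 6.5 kcal/mol in the median, at least double the 0.5 kcal/mol of a difference; agreement between the two settings is counted; the accuracy of either level is a separate matter.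

The rule, applied to this pair, misses by 2.4 kcal/mol, outside the 1.1 kcal/mol allowed; the methoxymethyl member stays the lower member, at B3LYP-D3(BJ)/def2-SVP and at ωB97M-V/def2-TZVP.

How often such an estimate holds was counted on some computed cases of the class; for further cases it may hold less often.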